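We begin with what the forecaster could see: the drawn structures and the list of bonds that change, and no number from the calculation. On the board we write the reaction, `C[OH:7].C=[C:2](N)[C:6](=C)N>>C=[C:6](N)[O:7]C.C=[CH:2]N`. Partner A is `C[OH:7]`, which bears H7 and O7, and partner B is `C=[C:2](N)[C:6](=C)N`, which bears C2 and C6. In partner B, C2 and C6 are joined by a single bond, and each of them carries an amino group and a methylene end. Two bonds form, H7-C2 and O7-C6, and two bonds break, O7-H7 and C6-C2, with the reacting atoms in a ring of four atoms at the transition state. So C6 ends up bearing a methoxy group beside its amino group, and C2 ends up bearing the hydrogen.

The forecaster pictured a four-center exchange in one concerted act. It reasoned that such a four-membered cyclic arrangement should pay heavily, because the orbitals could not align well for proton transfer and nucleophilic attack at once. The forecaster judged that the central event would be the breaking of a carbon-carbon single bond with no real driving force. The amino groups should help somewhat, so the barrier was expected to stay below what a bare alkane would require. The forecaster expected O7-C6 to be still long at the transition state. It expected O7-H7 to be considerably stretched, since the proton would have to be on its way to C2 before C6-C2 could let go. The forecaster concluded that the cleavage of C6-C2 would have to be largely complete at the transition state, and that the transition state would therefore be late on the path.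

Now we turn to the calculation and ask how high the saddle point stands. Barriers are counted from the separated molecules; unless something else is named they are given in electronic energy, in the gas phase, at ωB97M-V/def2-TZVP//B3LYP-D3(BJ)/def2-SVP. The barrier in electronic energy above the separated molecules in the gas phase, always with the saddle point and the minima on both sides as optimised at B3LYP-D3(BJ)/def2-SVP, comes to 82.0 kcal/mol at B3LYP-D3(BJ)/def2-SVP, 91.0 kcal/mol at M06-2X/def2-TZVP and 89.9 kcal/mol at ωB97M-V/def2-TZVP. On the height of the climb, the blind forecast of 58.0 kcal/mol for the barrier in electronic energy above the separated molecules at ωB97M-V/def2-TZVP//B3LYP-D3(BJ)/def2-SVP in the gas phase lies 31.9 kcal/mol under the calculated value.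

Let us look at the saddle point itself. It has a single imaginary frequency of 1083i cm-1, and the path has a single stage. Of the stretching of the four forming and breaking bonds in the imaginary mode, H7-C2 makes up 66%, and of the stretching of the four forming and breaking bonds in the imaginary mode, O7-H7 makes up 31%.

We take the distances bond by bond. For O7-C6, the path closes with an O7-C6 distance of 1.37 Å at the product end of the path, and the optimised saddle point has an O7-C6 distance of 1.75 Å at the transition state. The forecast of 1.95 Å for O7-C6 is 0.20 Å longer than the calculated value. On the other bond of the oxygen, we start from an O7-H7 distance of 0.97 Å at the reactant end of the path and arrive at an O7-H7 distance of 1.09 Å at the transition state. The forecast of 1.30 Å for O7-H7 is 0.21 Å longer than the calculated value. That leaves two bonds on the board. The path opens with a C6-C2 distance of 1.49 Å at the reactant end of the path, and the saddle point has a C6-C2 distance of 2.13 Å at the transition state. The saddle point also has an H7-C2 distance of 1.55 Å, and the path closes with an H7-C2 distance of 1.10 Å at the product end of the path.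

Two questions remain: where the charge has gone and how far each bond has come. By bond order is meant the Wiberg bond order in the IAO basis, by charge the IAO charge, at B3LYP-D3(BJ)/def2-SVP. Partner A has given up 0.16 e of charge at the transition state, and partner B has taken up 0.16 e of charge at the transition state. Going through the bonds, O7-C6 has made 51% of its change in bond order at the transition state, and O7-H7 has made 35% of its change in bond order. For the remaining pair, H7-C2 has made 27% of its change in bond order, and C6-C2 has made 66% of its change in bond order. The four forming and breaking bonds have made 45% of their change in bond order on average, and we note a synchronicity of 0.79 at the transition state. Concerning where the saddle point sits on the path, the blind forecast that the transition state would be late does not hold: this is a central transition state.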